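What sits at the reacting atoms of `COC(=O)[CH:4]=[N+:7]=[N-:8].CN(C)C(=O)[C:6]#[N:9]>>COC(=O)[C@@H:4]1[N:7]=[N:8][N:9]=[C:6]1C(=O)N(C)C`? In `COC(=O)[CH:4]=[N+:7]=[N-:8]`, C4 bears one hydrogen and a methyl ester group and is double-bonded to N7, which carries a positive formal charge; N8, at the end of the chain, carries a negative one. In `CN(C)C(=O)[C:6]#[N:9]`, C6 bears a dimethylamide group through its carbonyl carbon and is triply bonded to N9, the open end of the molecule.

As drawn, from left to right, this step is a 1,3-dipolar cycloaddition of a diazo compound to a nitrile.

Which bonds change between these atoms? Two bonds form: C4-C6 joins the two carbons, and N8-N9 joins the two terminal nitrogens. C4-N7 drops to a single bond, and the triple bond C6-N9 becomes a double bond.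

What is new in `COC(=O)[C@@H:4]1[N:7]=[N:8][N:9]=[C:6]1C(=O)N(C)C`? A ring now runs through C4, N7, N8, N9 and C6, and it carries no formal charges. C4 is drawn as a stereocentre, bearing the hydrogen and the ester group.

Electronic energies in the gas phase, barriers from the separated molecules; both levels on geometries from B3LYP-D3(BJ)/def2-SVP. At B3LYP/def2-SVP this step's barrier is 23.6 kcal/mol, at B3LYP-D3(BJ)/def2-SVP 16.3 kcal/mol: a move by -7.3 kcal/mol. For that change the class's median is -6.8 kcal/mol over 55 steps computed alike; eight of ten lie between -8.7 kcal/mol and -5.2 kcal/mol; this step lies inside that span. What to allow for on a next step of this class computed alike: 1.9 kcal/mol around the barrier at B3LYP/def2-SVP with the class's median added, as in eight of ten or more of these steps. On this step itself the barrier at B3LYP/def2-SVP lies 7.3 kcal/mol from the one at B3LYP-D3(BJ)/def2-SVP; the median added brings it to 16.8 kcal/mol, 0.5 kcal/mol away: within the allowance. This step is itself among the 55 steps counted.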